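Which bonds are made and which are lost when furan and the nitro-substituted alkene combine in `o1[cH:3][cH:5][cH:8][cH:9]1.O=[N+]([O-])/[CH:2]=[CH:6]/C1CC1>>O=[N+]([O-])[C@@H:2]1[C@@H:3]2O[C@@H:9]([CH:8]=[CH:5]2)[C@H:6]1C1CC1`, and what stands at the reacting atoms?

The step drawn here, read from left to right, is a Diels-Alder reaction.

C3-C2 and C9-C6 are the two new bonds, each joining a carbon of one molecule to a carbon of the other. On the left stand two molecules. Furan is a five-membered ring of one oxygen and four carbons: C3 and C9 are bonded to the oxygen, C5 and C8 lie between them, and the double bonds are drawn in C3-C5 and C8-C9. The other molecule is an alkene whose double bond is C2-C6. On the right stands one molecule. C2-C6 drops to a single bond. C3-C5 drops to a single bond, C8-C9 drops to a single bond, and C5-C8 rises to a double bond. The carbons C2, C3, C5, C8, C9 and C6 make up a six-membered ring, and the oxygen bridges C3 and C9 across it. C2 carries the nitro group and one hydrogen, and C6 carries the cyclopropyl group and one hydrogen. C3 and C9 each carry the oxygen and one hydrogen.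

A reaction energy is the difference between the separate, relaxed molecules of the two sides; both levels are run on one set of geometries, from B3LYP-D3(BJ)/def2-SVP; all energies are electronic energies in the gas phase.

This step's reaction energy is -8.3 kcal/mol at M06-2X/def2-TZVP and -12.8 kcal/mol at ωB97M-V/def2-TZVP: the reaction energy shifts by -4.5 kcal/mol.

For this class (4,069 counted steps), shifts run from -4.1 kcal/mol to -1.8 kcal/mol in eight cases of ten, with a median of -2.7 kcal/mol; this step, one of those counted, lies under that span.

For a further step in this class, the reaction energy at ωB97M-V/def2-TZVP is estimated as the one at M06-2X/def2-TZVP less 2.7 kcal/mol, usually to within 1.4 kcal/mol (how far the span above reaches from its median); it is the shift's spread that the margin measures: how near either level comes to the true value is another matter.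

Worked on this step, -8.3 kcal/mol less 2.7 kcal/mol makes -11.0 kcal/mol; the calculation at ωB97M-V/def2-TZVP has -12.8 kcal/mol; the difference, 1.8 kcal/mol, is outside the margin.

How often such an estimate holds was counted on some computed cases of the class; for further cases it may hold less often.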